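Which bonds have to be made and broken in `Fc1c(F)c(F)c([C:1]2=[CH:9][C@@H:8]3O[C@H:5]2[CH:6]=[CH:4]3)c(F)c1F>>Fc1c(F)c(F)c([C:1]#[CH:9])c(F)c1F.o1[cH:8][cH:4][cH:6][cH:5]1`? The step drawn here, read from left to right, is a retro-Diels-Alder loss of an alkyne from a 7-oxanorbornadiene to a furan. Two bonds break, C8-C9 and C5-C1, and you can find the bonds that are made by reading both sides.

Start on the left. What is the reactant? It is a bicyclic molecule with two carbon-carbon double bonds, one between C1 and C9 and one between C4 and C6. An oxygen bridges C8 and C5. C8 is also bonded to C9 and C4, and C5 to C1 and C6.

What sits on these atoms? C1 carries the pentafluorophenyl group, a benzene ring with a fluorine on each of its five other carbons, and it has no hydrogen. C4, C5, C6, C8 and C9 carry one hydrogen each.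

Now look at the right, where you find two molecules. The first is a terminal alkyne: C1-C9 rises to a triple bond, with the pentafluorophenyl group on C1 and the hydrogen on C9. The second is furan, a five-membered ring with one oxygen in it. In the furan the oxygen joins C8 and C5, C8-C4 and C6-C5 each rise to a double bond, and C4-C6 drops to a single bond.

Does the step join any two atoms that stood apart in the reactant? No: each new double or triple bond lies between atoms already bonded on the left.

The energies are electronic, in the gas phase; reaction energies are differences between the separate, relaxed molecules of the two sides; the geometries come from B3LYP-D3(BJ)/def2-SVP and stay the same at both levels. This step's reaction energy reads 7.3 kcal/mol at B3LYP/def2-SVP and 14.9 kcal/mol at B3LYP-D3(BJ)/def2-SVP; that is a shift of +7.6 kcal/mol. For this class (242 counted steps), the median shift is +7.0 kcal/mol and eight of ten fall between +5.5 kcal/mol and +10.2 kcal/mol; this step, one of those counted, lies inside that span. On a further step of the class, the class's rule gives that step's reaction energy at B3LYP-D3(BJ)/def2-SVP as the one at B3LYP/def2-SVP plus 7.0 kcal/mol, give or take 3.2 kcal/mol, that span's farthest reach from its median; it is the shift's spread that the margin measures: how near either level comes to the true value is another matter. This step by the rule: 7.3 kcal/mol plus 7.0 kcal/mol comes to 14.3 kcal/mol; the value computed at B3LYP-D3(BJ)/def2-SVP is 14.9 kcal/mol; the two values lie 0.6 kcal/mol apart, inside the margin.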